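Student: If I see only ethene and carbamic acid drawn side by side, how high would I put the barrier for adding a vinylic carbon-hydrogen bond across the carbonyl group, and what would the saddle point look like?

Tutor: Let me begin with somebody who tried just that. The forecaster pictured one cyclic event in which the carbon-carbon link is made while the hydrogen crosses to the carbonyl oxygen. The forecaster reasoned that a cycle of this kind would be costly whatever groups it carries. It reasoned further that the amino and hydroxyl groups on the carbonyl carbon should feed electron density into the carbonyl group, so that this carbon would be a poor target for an alkene carbon. The forecaster thought that the vinylic bond to hydrogen would be among the hardest of its kind to break, and that nothing on the alkene would weaken it. From these points the forecaster concluded that the climb should be that of an uncatalysed addition to a deactivated carbonyl group. The forecaster also expected the exchange of bonds to cost some energy overall, which should push the saddle point toward the product side. It guessed that the carbon-carbon contact would be advanced though unfinished, and that the bond to hydrogen would be considerably stretched.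

Now the structures themselves. The reaction is `N[C:7](O)=[O:6].C=[CH2:9]>>C=[CH:9][C:7](N)(O)[OH:6]`, and partner A is `C=[CH2:9]`, which bears H9 and C9, and partner B is `N[C:7](=[O:6])O`, which bears O6 and C7. As drawn, C7-C9 forms, O6-H9 forms and C9-H9 breaks. C7 ends up tetrahedral, bearing the amino group, two hydroxyl groups and the vinyl group. The reacting atoms C7, O6, H9 and C9 make a ring of four atoms at the transition state.

Take the geometry before any energy. For the carbon-carbon contact, the optimised saddle point has C7-C9 measuring 2.27 Å at the transition state, against C7-C9 measuring 1.53 Å at the product end of the path. The blind forecast of 2.05 Å for C7-C9 at the transition state is 0.22 Å shorter than the calculated value. Next look at the hydrogen that is handed over. Its old bond starts with C9-H9 measuring 1.09 Å at the reactant end of the path, and the saddle point shows C9-H9 measuring 1.60 Å at the transition state. On that bond, the forecast of 1.40 Å for C9-H9 is 0.20 Å shorter than the calculated value. On the oxygen side of the hydrogen, the calculation finds O6-H9 measuring 1.11 Å. The motion across the top is characterised by a single imaginary frequency of 1707i cm-1.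

How high is the climb? A word on conventions is needed here: energies are given in electronic energy at ωB97M-V/def2-TZVP//B3LYP-D3(BJ)/def2-SVP in the gas phase, unless something else is named, and a barrier is counted from the separated molecules. The cost of bending the two molecules into shape can be looked at separately, and the electronic distortion energy of partner B at B3LYP-D3(BJ)/def2-SVP in the gas phase, 17.6 kcal/mol, is smaller than that of partner A, 51.6 kcal/mol. The contact of the bent molecules adds an electronic interaction energy of 4.4 kcal/mol between the two distorted partners at the transition state at B3LYP-D3(BJ)/def2-SVP in the gas phase. As for the whole climb, on the geometries optimised at B3LYP-D3(BJ)/def2-SVP, the saddle point's and those of the minima on both sides, the barrier in electronic energy above the separated molecules in the gas phase comes to 73.5 kcal/mol at B3LYP-D3(BJ)/def2-SVP, 77.7 kcal/mol at M06-2X/def2-TZVP and 77.5 kcal/mol at ωB97M-V/def2-TZVP. The blind forecast of 65.0 kcal/mol for the barrier in electronic energy above the separated molecules at ωB97M-V/def2-TZVP//B3LYP-D3(BJ)/def2-SVP in the gas phase lies 12.5 kcal/mol under the calculated value.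

That leaves the question of where along the path the saddle point sits, which is asked of the bond orders. Here bond orders are Wiberg bond orders in the IAO basis, at B3LYP-D3(BJ)/def2-SVP. For the new carbon-carbon bond, C7-C9 stands at 26% of its change in bond order at the transition state. For the two bonds to the hydrogen, O6-H9 stands at 57% of its change in bond order, and C9-H9 stands at 71% of its change in bond order. Over the set, on average the three forming and breaking bonds stand at 51% of their change in bond order. Regarding the position, the blind forecast that the transition state would be late does not hold: the saddle point is central.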